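Before any number is asked for, what do the drawn structures alone say? The reactant is `C/[C:4](N)=[C:7](/N)C[NH:3][C:6]#N`. C4 and C7 are joined by a double bond. C4 carries a methyl group and an amino group. C7 carries an amino group and a methylene group, and that methylene group leads to N3. N3 bears a hydrogen and the cyano carbon C6. The product is `C[C@:4](N)([C:6]#N)[C@@:7]1(N)C[NH:3]1`. In it the cyano group stands on C4, and N3, C7 and the methylene carbon make up a ring of three atoms.

Which bonds must change to get from one drawing to the other? C4-C6 forms and N3-C7 forms, while N3-C6 breaks. C7-C4 drops to a single bond. At the transition state the reacting atoms form a ring of four atoms.

What would one say with nothing but these drawings at hand? A forecaster expected the two amino groups to make the double bond nucleophilic at carbon, so that C4 would attack C6. The forecaster reasoned that positive charge would gather on C7 behind this attack, and that N3 would let go of C6 and capture C7 only afterwards. From this sequence the forecaster concluded that the transition state should be late, with C6 already attached to C4. The forecaster argued that bond changes staggered to this degree should give a path in two stages through one transition state. On the height, the forecaster reasoned that cutting the cyano carbon from its nitrogen would be costly, that the three-membered ring of the product would cost energy too, and that the orbitals of a four-centre shift could not align well.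

To test any of this, what has to be fixed beforehand? The meaning of the energies is the first thing: the level is B3LYP-D3(BJ)/def2-SVP in the gas phase and the energies are given in electronic energy, unless something else is named; a barrier is counted from the minimum at the reactant end of the path. The second is the measure of a bond: the charges are IAO charges and the bond orders are of Wiberg's kind, in the IAO basis.

Where do the atoms stand at the start of the stretch in which the bonds change, and what has been paid by then? The calculation finds that at 1% of the stretch of the path in which the bonds change the electronic energy at B3LYP-D3(BJ)/def2-SVP in the gas phase is 24.0 kcal/mol above the minimum at the reactant end of the path, with C4-C6 at 2.30 Å (bond order 0.12), N3-C7 at 2.33 Å (0.02), N3-C6 at 1.36 Å (1.16).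

How high is the top? The path itself shows a barrier in electronic energy above the minimum at the reactant end of the path at B3LYP-D3(BJ)/def2-SVP in the gas phase that comes to 57.4 kcal/mol. Does a second level shift this figure? On the same geometries it yields a barrier in electronic energy above the minimum at the reactant end of the path at ωB97M-V/def2-TZVP//B3LYP-D3(BJ)/def2-SVP in the gas phase that comes to 57.3 kcal/mol. On the height, then, the blind forecast of 50.0 kcal/mol for the barrier in electronic energy above the minimum at the reactant end of the path at B3LYP-D3(BJ)/def2-SVP in the gas phase came out 7.4 kcal/mol too low.

Where on the stretch is that top found? In the computed path the transition state lies at 63% of the stretch of the path in which the bonds change. The blind forecast that the transition state would be late holds: judged by how far the bond changes have come, the transition state is late.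

Which of the two bonds at C6 moves ahead of the other? Two markers are needed for an answer. For the new bond, C4-C6 is half changed at 25% of the stretch of the path in which the bonds change. For the old one, N3-C6 is half changed at 59% of that stretch. Concerning the sequence, the blind forecast that C4-C6 would change before N3-C6 along the path holds: along the path N3-C6 lags behind C4-C6. And what of the ring closure at N3? Here along the path N3-C7 lags behind C4-C6.

What remains to be done beyond the top? The thing to look at is N3, between the carbon it gives up and the carbon it takes: at 76% of the stretch of the path in which the bonds change the electronic energy at B3LYP-D3(BJ)/def2-SVP in the gas phase is 51.0 kcal/mol above the minimum at the reactant end of the path, with C4-C6 at 1.51 Å (bond order 0.96), N3-C7 at 1.85 Å (0.56), N3-C6 at 1.98 Å (0.26).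

One question is left, on the form of the whole path: the blind forecast that the path would run in two stages holds: the path runs in two stages through a single transition state, with no minimum between them.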